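`C[N+:9]([B-:4](F)(F)[CH2:6][C:2](c1cccnc1)=[CH2:1])=[CH2:8]`

Exam question: what does the group on C2 do to the barrier and the transition state of the step drawn as `C[N+:9]([B-:4](F)(F)[CH2:6][C:2](c1cccnc1)=[CH2:1])=[CH2:8]>>C[N:9]([B:4](F)F)[CH2:8][CH2:1][C:2](c1cccnc1)=[CH2:6]` for the 3-pyridyl member and as `C[N+:9]([B-:4](F)(F)[CH2:6][C:2](c1ccco1)=[CH2:1])=[CH2:8]>>C[N:9]([B:4](F)F)[CH2:8][CH2:1][C:2](c1ccco1)=[CH2:6]` for the 2-furyl member?

Answer. In both drawings C2 carries the varied group and is bonded to two methylene carbons: C1, the end of the carbon-carbon double bond, and C6, which is attached to B4. B4 carries two fluorines and N9, and N9 carries a methyl group and a double bond to the methylene carbon C8. Formal charges stand on B4 and N9. In the drawn step C1-C8 forms and C6-B4 breaks, while C1-C2 and C8-N9 drop to single bonds and C2-C6 rises to a double bond. The varied group therefore sits next to C1 and next to C6, on an atom that is an end of neither C1-C8 nor C6-B4.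

Three questions are open. How high is each barrier, how far has each of these bonds come at the transition state, and where does the step end?

Energies come first. Energies are given in electronic energy at ωB97M-V/def2-TZVP//B3LYP-D3(BJ)/def2-SVP in the gas phase and a barrier is counted from the reactant at its lowest located minimum, unless something else is named. For the barriers of this pair, from the 2-furyl member to the 3-pyridyl member the barrier in electronic energy above the reactant at its lowest located minimum at ωB97M-V/def2-TZVP//B3LYP-D3(BJ)/def2-SVP in the gas phase goes up by 1.4 kcal/mol, from 7.0 kcal/mol to 8.4 kcal/mol.

Now the saddle points. The 3-pyridyl member has a ring of six reacting atoms in a chair, and the 2-furyl member also has a ring of six reacting atoms in a chair. Bond orders are Wiberg bond orders in the IAO basis, at B3LYP-D3(BJ)/def2-SVP.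

Which has come further in the 3-pyridyl member, C1-C8 or C6-B4? C1-C8 is further along than C6-B4 at the transition state of the 3-pyridyl member.

And in the 2-furyl member? C1-C8 is further along than C6-B4 at the transition state of the 2-furyl member.

Where on the path do these saddle points stand? The transition state is early in both members.

Set side by side, the two members are about the same in the mean share of their change in bond order that the two forming and breaking bonds have made, the share of its change in bond order that C1-C8 has made, the share of its change in bond order that C6-B4 has made and the synchronicity, all at the transition state.

Where does the step end? The reaction energy in electronic energy between the reactant and the product, each at its lowest located minimum at ωB97M-V/def2-TZVP//B3LYP-D3(BJ)/def2-SVP in the gas phase for the 2-furyl member, -24.0 kcal/mol, and that for the 3-pyridyl member, -23.1 kcal/mol, are about the same.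

How far does the comparison of the barriers hang on the method? The barrier in electronic energy above the reactant at its lowest located minimum at B3LYP-D3(BJ)/def2-SVP in the gas phase for the 2-furyl member, 3.3 kcal/mol, and that for the 3-pyridyl member, 4.2 kcal/mol, are about the same.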